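Which bonds change in this step, and what is the molecule on each side?

Take the groups at the reacting atoms, in the step as drawn: `C[B:8](C)[C:5](C)(C)[C:3](c1ccco1)=[O:1]>>C[B:8](C)[O:1][C:3](c1ccco1)=[C:5](C)C`. On the left, C5 carries two methyl groups and B8, and B8 in turn carries two further methyl groups. C3, the carbonyl carbon, stands next to C5; it has O1 doubly bonded to it and a furan ring joined through the ring carbon beside the ring oxygen.

The step drawn here, read from left to right, is a 1,3-shift of boron from carbon to oxygen in an alpha-boryl ketone.

In that ketone, B8 has three carbon neighbours: C5 and the two methyl carbons. O1 has C3 as its one partner. The molecule on the right is a boron enolate. B8-O1 is the new bond on the product side, and B8-C5 is gone. C5-C3 rises to a double bond, and C3-O1 drops to a single bond. On the product side, O1 stands between B8 and C3, and B8 has two carbon neighbours and one oxygen neighbour. C5 is now an alkene carbon bearing two methyl groups, and C3 is the alkene carbon bearing O1 and the furan ring.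

Reaction energies are differences between the reactant and the product, each at its lowest located minimum; electronic energies in the gas phase are used throughout; one set of geometries, optimised at B3LYP-D3(BJ)/def2-SVP, serves both levels. At M06-2X/def2-TZVP this step's reaction energy is -21.6 kcal/mol; at ωB97M-V/def2-TZVP it is -18.6 kcal/mol; the shift is +3.0 kcal/mol. Over 88 counted steps of this class, shifts run from +2.5 kcal/mol to +3.7 kcal/mol in eight cases of ten, with a median of +3.2 kcal/mol; not among those counted, this step lies inside that span. As to a further step of the class, the reaction energy at ωB97M-V/def2-TZVP is estimated as the one at M06-2X/def2-TZVP plus 3.2 kcal/mol, allowing 0.7 kcal/mol, that span's farthest reach from its median; that margin is on the change of level alone. On this step: -21.6 kcal/mol plus 3.2 kcal/mol gives -18.4 kcal/mol; the calculation at ωB97M-V/def2-TZVP has -18.6 kcal/mol, 0.2 kcal/mol away, inside the margin; if the 3.2 kcal/mol is left out, the gap comes to 3.0 kcal/mol.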